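Notes to self: one saddle point, several numbers that all get called the barrier. Drawing first: `N#C/[CH:7]=[CH:2]/[CH:1]=[CH2:5].CC1(C)CC(C)(C)[C:6]1=[S:8]>>CC1(C)CC(C)(C)[C:6]12[C@H:7](C#N)[CH:2]=[CH:1][CH2:5][S:8]2`. The cyano group sits on C7, at one end of the diene, and the other end, C5, is a plain methylene. The thiocarbonyl compound is built on a four-membered carbon ring. Its thiocarbonyl carbon, C6, is flanked by two ring carbons, each carrying two methyl groups, and S8 is attached to C6 alone. Two bonds form, C7-C6 and C5-S8, so the carbon with the cyano group ends up joined to C6, and the sulfur to the methylene end. C2-C1 rises to a double bond, while C7-C2, C1-C5 and C6-S8 each drop to a single bond. The step drawn here, read from left to right, is a hetero-Diels-Alder reaction of a diene with a thiocarbonyl compound.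

Open questions for later me: how high is the climb from the separated molecules? How does that height change from one kind of energy to the next? And what happens to it on the same geometries at other levels?

First the convention: unless something else is named, an energy here is an electronic energy at ωB97M-V/def2-TZVP on geometries from B3LYP-D3(BJ)/def2-SVP in the gas phase and a barrier is counted from the separated molecules. Under it the step faces a barrier of 19.8 kcal/mol at ωB97M-V/def2-TZVP//B3LYP-D3(BJ)/def2-SVP in the gas phase, in electronic energy, above the separated molecules.

Now the same saddle point under other kinds of energy, walking outward from that bare electronic number. Zero-point energy comes in, and the calculation places a barrier of 21.5 kcal/mol at ωB97M-V/def2-TZVP//B3LYP-D3(BJ)/def2-SVP in the gas phase, in electronic energy with zero-point energy, above the separated molecules. Enthalpy is next, with a barrier of 20.7 kcal/mol at ωB97M-V/def2-TZVP//B3LYP-D3(BJ)/def2-SVP in the gas phase, in enthalpy, above the separated molecules. Free energy enters as a barrier of 35.2 kcal/mol at ωB97M-V/def2-TZVP//B3LYP-D3(BJ)/def2-SVP in the gas phase, in free energy (harmonic, 1 atm), above the separated molecules. The same move at the geometry's own level is worth writing down too: at B3LYP-D3(BJ)/def2-SVP in the gas phase, free energy (harmonic, 1 atm) in place of electronic energy raises the barrier, counted from the separated molecules, by 15.4 kcal/mol. Then the low modes, whose treatment leaves a barrier of 35.7 kcal/mol at ωB97M-V/def2-TZVP//B3LYP-D3(BJ)/def2-SVP in the gas phase, in free energy (low modes after Grimme, 1 atm), above the separated molecules.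

The standard state is the reference a free energy is tied to: for a dissolved species, a fixed concentration of solute per litre, in place of a fixed gas pressure. Switching the standard state yields a barrier of 33.3 kcal/mol at ωB97M-V/def2-TZVP//B3LYP-D3(BJ)/def2-SVP in the gas phase, in free energy (harmonic, 1 M), above the separated molecules and a barrier of 33.8 kcal/mol at ωB97M-V/def2-TZVP//B3LYP-D3(BJ)/def2-SVP in the gas phase, in free energy (low modes after Grimme, 1 M), above the separated molecules.

Now the level of theory. Keeping the structures of the saddle point and of the minima on both sides as B3LYP-D3(BJ)/def2-SVP gave them, the barrier in electronic energy above the separated molecules in the gas phase is 12.8 kcal/mol at B3LYP-D3(BJ)/def2-SVP, 20.1 kcal/mol at ωB97X-D/6-311+G(d,p), 20.1 kcal/mol at ωB97X-D/def2-TZVP and 19.8 kcal/mol at ωB97M-V/def2-TZVP. Taking the shift against the geometry's own level, in electronic energy in the gas phase, the change from B3LYP-D3(BJ)/def2-SVP to ωB97X-D/6-311+G(d,p)//B3LYP-D3(BJ)/def2-SVP raises the barrier, counted from the separated molecules, by 7.3 kcal/mol. Then, with the other basis set, in electronic energy in the gas phase, the change from B3LYP-D3(BJ)/def2-SVP to ωB97X-D/def2-TZVP//B3LYP-D3(BJ)/def2-SVP raises the barrier, counted from the separated molecules, by 7.3 kcal/mol.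

Where does the step lead? The step has a -20.2 kcal/mol reaction energy at B3LYP-D3(BJ)/def2-SVP in the gas phase, in electronic energy, between the minima at the two ends of the path. It also has a -26.5 kcal/mol reaction energy at ωB97M-V/def2-TZVP//B3LYP-D3(BJ)/def2-SVP in the gas phase, in electronic energy, between the minima at the two ends of the path.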